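I look at what the forecaster looked at: `C[C:5](C)=[S+:4][O-:1].C[C:9]#[C:3]c1cccc(F)c1>>C[C:5]1(C)[S:4][O:1][C:3](c2cccc(F)c2)=[C:9]1C`. The forecaster thought of one ring closing across the triple bond. As drawn, from left to right, this step is a 1,3-dipolar cycloaddition of a sulfine (a thiocarbonyl oxide) to an alkyne. Partner A is `C[C:5](C)=[S+:4][O-:1]`, which bears O1, S4 and C5, and partner B is `C[C:9]#[C:3]c1cccc(F)c1`, which bears C3 and C9.

I read the drawing and commit to what it shows. C5 carries two methyl groups. C3 carries the fluorophenyl ring, with the fluorine in the meta position. C9 carries a methyl group. Two bonds form, C5-C9 and O1-C3. C5-S4 drops to a single bond, and C9-C3 drops from a triple to a double bond. The product ring holds five atoms: O1, S4, C5, C9 and C3.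

Now I follow the forecaster's reasoning step by step. The forecaster reasoned that the two methyl groups on C5 would hold C5-C9 somewhat long at the saddle point. It expected the fluorophenyl ring on C3 to spread the charge building there as O1 approached. The forecaster concluded that O1-C3 would be the shorter of the two forming bonds. On the height of the climb, the forecaster reasoned that a stiff triple bond would overlap poorly with a bent dipole. It expected alkynes to react less readily than alkenes. The forecaster judged the meta fluorine too remote to alter the barrier much. The forecaster assumed a strongly exothermic closure, with both bonds still beyond their final lengths at the saddle point. It concluded that the transition state would be central.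

I turn to the calculation and start with geometry. The saddle point has a single imaginary frequency of 392i cm-1. I take the carbon-carbon contact now. The optimised structure has C5-C9 measuring 2.17 Å at the transition state. The forecast of 2.22 Å for C5-C9 is 0.05 Å longer than the calculated value and counts as a hit.

The carbon-oxygen contact comes next. In the same structure I find O1-C3 measuring 2.28 Å. The forecast of 2.10 Å for O1-C3 is 0.18 Å shorter than the calculated value. The guess that O1-C3 would be the shorter forming bond does not hold.

I need the end point for scale. The closed ring has C5-C9 measuring 1.53 Å at the product end of the path and O1-C3 measuring 1.37 Å.

Distances alone leave me short of a measure of progress, so I go to bond orders. Bond orders are Wiberg bond orders in the IAO basis and charges are IAO charges, at B3LYP-D3(BJ)/def2-SVP. The forming bonds show a C5-C9 bond order of 0.38 at the transition state and an O1-C3 bond order of 0.23. The two multiple bonds of the drawing show a C5-S4 bond order of 1.26 and a C9-C3 bond order of 2.36. C5-C9 has made 38% of its change in bond order. O1-C3 has made 22% of its change in bond order. On average the two forming bonds stand at 30% of their change in bond order.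

Where on the path does this saddle point sit? The blind forecast that the transition state would be central does not hold: the saddle point is early.

I check the sequence now. Along the path O1-C3 lags behind C5-C9. The motion across the saddle point tells me how the stretching divides. Of the stretching of the two forming bonds in the imaginary mode, C5-C9 makes up 71%.

I look at the orbitals too. The gap from the HOMO of partner A to the LUMO of partner B at B3LYP-D3(BJ)/def2-SVP, 5.3 eV, is larger than the gap from the HOMO of partner B to the LUMO of partner A at B3LYP-D3(BJ)/def2-SVP, 4.6 eV. Charge flow is the matching question. Partner B has given up 0.03 e of charge at the transition state.

Only the energies remain. The level is ωB97M-V/def2-TZVP//B3LYP-D3(BJ)/def2-SVP in the gas phase and the energies are given in electronic energy with zero-point energy, unless something else is named; a barrier is counted from the complex of the two partners. Across the whole step the calculation has a -37.8 kcal/mol reaction energy in electronic energy with zero-point energy between the minima at the two ends of the path at ωB97M-V/def2-TZVP//B3LYP-D3(BJ)/def2-SVP in the gas phase.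

The last question is how high the climb is. For this closure the calculation gives a 30.3 kcal/mol barrier in electronic energy with zero-point energy above the complex of the two partners at ωB97M-V/def2-TZVP//B3LYP-D3(BJ)/def2-SVP in the gas phase. The blind forecast of 19.0 kcal/mol for the barrier in electronic energy with zero-point energy above the complex of the two partners at ωB97M-V/def2-TZVP//B3LYP-D3(BJ)/def2-SVP in the gas phase lies 11.3 kcal/mol under the calculated value.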